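Here you have a five-membered ring with a methyl group on its nitrogen, two adjacent carbonyl groups and an aryl group on the carbon beside the nitrogen, all of it readable from the reaction as drawn: `C[N:6]1[C:4](=[O:10])[C:9](=[O:3])[CH:8]=[C:1]1c1ccc(-c2ccco2)cc1>>C/[N:6]=[C:1](\c1ccc(-c2ccco2)cc1)[CH:8]=[C:9]=[O:3].[C-:4]#[O+:10]`. As drawn, from left to right, this step is a loss of carbon monoxide from a pyrrole-2,3-dione to an imidoylketene.

Now the labels. Which atoms make up the ring? N6, C4, C9, C8 and C1, in that order around it, with C1 bonded back to N6. What sits on N6? The methyl group, and it stands there on both sides of the arrow. C4 is a carbonyl carbon bearing O10, joined to N6 on one side and to C9 on the other. C9 is the other carbonyl carbon, bearing O3, and its remaining neighbour is C8. C8 carries one hydrogen and is drawn with a double bond to C1. And C1? It carries the aryl group: a phenyl ring with a furan ring at its para position. That aryl group stands on C1 on both sides of the arrow, and the furan ring is untouched by the bonds that change.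

Which bonds have to go? Two bonds break, N6-C4 and C4-C9, and both end at C4. The ring is gone, and C4 is free with O10 as carbon monoxide, where C4-O10 rises to a triple bond. What is new in the open chain? N6-C1 rises to a double bond, and N6 now bears the methyl group and C1 alone. C9-C8 rises to a double bond, and C8-C1 drops to a single bond. C8 keeps its hydrogen, and C9 now stands between C8 and O3 as the centre of the ketene end.

B3LYP-D3(BJ)/def2-SVP, gas phase, for energies, geometries and harmonic frequencies alike; in this class one molecule passes through the saddle point, and both barriers count from the reactant at its lowest located minimum. Added here is the change in zero-point energy, the energy that a molecule's vibrations keep even at absolute zero. The barrier goes from 45.8 kcal/mol in electronic energy to 42.3 kcal/mol with zero-point energy: by -3.5 kcal/mol. 176 reactions of the class are counted: their median correction is -3.5 kcal/mol, and four of five run from -3.7 kcal/mol to -3.2 kcal/mol. A margin of 0.3 kcal/mol around the electronic barrier less 3.5 kcal/mol took in at least four in five of these reactions: keep it for a further reaction. Here: 45.8 kcal/mol less 3.5 kcal/mol leaves 42.3 kcal/mol, against 42.3 kcal/mol computed: 0.0 kcal/mol apart, inside the margin.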